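Bonds to make and bonds to break are what we look for in the reaction on the board: `CO/[CH:4]=[CH:5]/[CH:6]=[O:1].CN(C)[CH:3]=[CH2:2]>>CO[C@@H:4]1[CH:5]=[CH:6][O:1][C@@H:3](N(C)C)[CH2:2]1`. C4-C2 forms, and O1-C3 forms. Now we read the two molecules. In the one on the left, C4 carries the methoxy group and is joined to C5, C5 is joined to C6, and C6 carries the carbonyl oxygen O1. In the other molecule, C3 carries the dimethylamino group and C2 is the methylene end. Along the chain, C4-C5 drops to a single bond, C6-O1 drops to a single bond, and C5-C6 rises to a double bond. In the other molecule, C2-C3 drops to a single bond. The drawn product is a ring of six atoms, C4, C5, C6, O1, C3 and C2, with the methoxy group on C4 and the dimethylamino group on C3. As drawn, from left to right, this step is a hetero-Diels-Alder reaction of a heterodiene with an alkene.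

Between these two ends we have a saddle point. There the reacting atoms form a ring of six atoms, and the transition state is exo. The saddle point and the minima on both sides are optimised at B3LYP-D3(BJ)/def2-SVP, and each of the other levels we write down is a single point on those geometries. How high is the barrier? What does going from the level of the geometry to each of the others do to it? And what is the reaction energy, level by level?

The setting, unless another is named: electronic energy, B3LYP-D3(BJ)/def2-SVP, the gas phase, with a barrier measured from the separated molecules. We take the shifts before the barriers, one functional after another. We begin on the left of the board, where in electronic energy in the gas phase, the change from B3LYP-D3(BJ)/def2-SVP to B3LYP/6-31G(d)//B3LYP-D3(BJ)/def2-SVP raises the barrier, counted from the separated molecules, by 7.4 kcal/mol. Another functional comes next, and in electronic energy in the gas phase, the change from B3LYP-D3(BJ)/def2-SVP to M06-2X/6-31G(d)//B3LYP-D3(BJ)/def2-SVP raises the barrier, counted from the separated molecules, by 2.3 kcal/mol. We keep that name and change the basis set: in electronic energy in the gas phase, the change from B3LYP-D3(BJ)/def2-SVP to M06-2X/def2-TZVP//B3LYP-D3(BJ)/def2-SVP raises the barrier, counted from the separated molecules, by 5.3 kcal/mol. We write one more functional on the board, and in electronic energy in the gas phase, the change from B3LYP-D3(BJ)/def2-SVP to ωB97X-D/def2-SVP//B3LYP-D3(BJ)/def2-SVP raises the barrier, counted from the separated molecules, by 2.6 kcal/mol. With its basis set changed in turn, in electronic energy in the gas phase, the change from B3LYP-D3(BJ)/def2-SVP to ωB97X-D/def2-TZVP//B3LYP-D3(BJ)/def2-SVP raises the barrier, counted from the separated molecules, by 6.2 kcal/mol.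

Now the barriers themselves: the barrier in electronic energy above the separated molecules in the gas phase, always with the saddle point and the minima on both sides as optimised at B3LYP-D3(BJ)/def2-SVP, comes to 12.4 kcal/mol at B3LYP-D3(BJ)/def2-SVP, 19.8 kcal/mol at B3LYP/6-31G(d), 14.7 kcal/mol at M06-2X/6-31G(d), 17.7 kcal/mol at M06-2X/def2-TZVP, 15.0 kcal/mol at ωB97X-D/def2-SVP and 18.6 kcal/mol at ωB97X-D/def2-TZVP.

Now the reaction energies, in the same order of levels. We open with a reaction energy that comes to -22.3 kcal/mol in electronic energy between the separate, relaxed molecules of the two sides at B3LYP-D3(BJ)/def2-SVP in the gas phase. Beside it we write a reaction energy that comes to -16.1 kcal/mol in electronic energy between the separate, relaxed molecules of the two sides at B3LYP/6-31G(d)//B3LYP-D3(BJ)/def2-SVP in the gas phase. The next entry on the board is a reaction energy that comes to -30.6 kcal/mol in electronic energy between the separate, relaxed molecules of the two sides at M06-2X/6-31G(d)//B3LYP-D3(BJ)/def2-SVP in the gas phase, and under it stands a reaction energy that comes to -23.8 kcal/mol in electronic energy between the separate, relaxed molecules of the two sides at M06-2X/def2-TZVP//B3LYP-D3(BJ)/def2-SVP in the gas phase. The remaining two entries are a reaction energy that comes to -27.7 kcal/mol in electronic energy between the separate, relaxed molecules of the two sides at ωB97X-D/def2-SVP//B3LYP-D3(BJ)/def2-SVP in the gas phase and a reaction energy that comes to -21.1 kcal/mol in electronic energy between the separate, relaxed molecules of the two sides at ωB97X-D/def2-TZVP//B3LYP-D3(BJ)/def2-SVP in the gas phase.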